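On seeing the structures, the forecaster thought of a four-centre fragmentation. The reactant is `O=CCCC=O`, labelled `O=[CH:8][CH2:4][CH2:9][CH:5]=O`, and the products are `[CH2:4]=[CH2:9]` and `O=[CH:8][CH:5]=O`. What can be read off the drawings? C8 and C5 are the two aldehyde carbons, and C4 and C9 are the two methylene carbons between them. C5-C8 forms. C5-C9 breaks, and C4-C8 breaks. C9-C4 rises to a double bond. The four reacting atoms make a ring of four at the saddle point.

How high should the barrier be? The forecaster reasoned that a thermal four-centre reorganisation has no favourable orbital arrangement to draw on, so a costly saddle point should follow. It reasoned that two carbon-carbon single bonds would be given up for one single bond and one pi bond, and that this should push the barrier up. The forecaster thought the carbonyl groups could take up some electron density at the aldehyde carbons, and it thought that the conjugation growing between the two carbonyls might help as well. The forecaster judged these aids too weak to offset the four-centre core.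

How long should the breaking bonds be? The forecaster expected both to be stretched to one and the same length at the transition state. It reasoned that the reorganisation would be equally advanced in both bonds, so it guessed a central transition state.

What has to be known before any number is quoted? Whose numbers they are, and of what kind.

Bond orders (Wiberg, IAO basis) and IAO charges are ours, at B3LYP-D3(BJ)/def2-SVP on the geometries of the data set of Grambow, Pattanaik and Green, as is any energy named at that level. The saddle point and the energies at B97-D3/def2-mSVP are that set's own: electronic energies with zero-point energy in the gas phase, each side as the set optimised it, the molecules of a side together as one complex. The set checked that the motion of the imaginary mode fits the bonds that change, and it reports no path followed down from the saddle point.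

The geometry comes next. The calculation gives a C5-C9 distance of 1.52 Å in the reactant and a C4-C8 distance of 1.52 Å. What do the three distances look like at the saddle point? There the calculation gives 1.80 Å for C5-C8 and 1.74 Å for C5-C9 and 2.26 Å for C4-C8 at the transition state. Set side by side, C4-C8 at the transition state, 2.26 Å, is longer than C5-C9, 1.74 Å. Do the bond orders speak the same language as the distances? On that question, the bond order of C4-C8 at the transition state, 0.22, is smaller than that of C5-C9, 0.63. The shares of change put it in one clause each: C5-C9 has made 37% of its change in bond order at the transition state, and C4-C8 has made 79% of its change in bond order. On these two bonds, C4-C8 is further along than C5-C9 at the transition state. The forecaster's guess that the two would be equally advanced does not hold.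

What of the new bond and the bond between the methylene carbons? The calculation finds C5-C8 with a bond order of 0.58 at the transition state and C9-C4 with a bond order of 1.25. For the new bond, C5-C8 has made 61% of its change in bond order. Its distance on the product side is given as a C5-C8 distance of 1.53 Å in the products' complex. Where does the saddle point stand overall? As an average, the three forming and breaking bonds have made 59% of their change in bond order on average at the transition state.

Do the charges tell the two aldehyde carbons apart? At the transition state the calculation gives a charge of 0.17 e on C5 and a charge of 0.19 e on C8. For the methylene carbons it gives a charge of -0.29 e on C9 and a charge of -0.17 e on C4.

Now the energies. The calculation gives a 73.8 kcal/mol barrier above the reactant. Between the two sides it gives a reaction energy of 27.3 kcal/mol. For the way back it gives a 46.5 kcal/mol reverse barrier above the products' complex.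

The verdicts remain, item by item. On the barrier: the blind forecast of 80.0 kcal/mol for the barrier was 6.2 kcal/mol too high. On C5-C9: the blind forecast of 2.10 Å for C5-C9 at the transition state was 0.36 Å too long. On C4-C8: the forecast of 2.10 Å for C4-C8 was 0.16 Å too short. On the position of the saddle point: the blind forecast that the transition state would be central holds: this is a central transition state.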